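The drawing names the groups on the reacting atoms: `O=[C:8]1[CH2:3][C@@:2](c2cccc(Cl)c2)(C(F)(F)F)[O:4]1>>O=[C:8]=[CH2:3].FC(F)(F)[C:2](c1cccc(Cl)c1)=[O:4]`. The step drawn here, read from left to right, is a [2+2] cycloreversion of a beta-lactone to a ketene and a carbonyl compound. The four-membered ring of the reactant runs C8, C3, C2, O4 and back to C8. C8 is the carbonyl carbon of the lactone: it bears an exocyclic oxygen by a double bond, and its two ring bonds go to C3 and to the ring oxygen O4. C3 is a methylene carbon, with two hydrogens and the carbon neighbours C8 and C2. C2 is a stereocentre and bears four different substituents: the ring oxygen O4, the methylene carbon C3, a trifluoromethyl group and a phenyl ring with chlorine meta to the point of attachment. O4 links C2 to C8 by two single bonds. No atom carries a formal charge on either side of the arrow.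

The C3-C2 bond breaks, and the O4-C8 bond breaks. These two ring bonds share no atom. The remaining two ring bonds stay in place: C3-C8 rises to a double bond, and C2-O4 rises to a double bond. The exocyclic oxygen on C8, the hydrogens on C3, and the trifluoromethyl group and chlorophenyl ring on C2 keep their bonds as drawn. The ring has become two molecules. One is the ketene `[CH2:3]=[C:8]=O`, in which C8 bears double bonds to its exocyclic oxygen and to C3, now a methylene end. The other is the ketone `[O:4]=[C:2](c1cccc(Cl)c1)C(F)(F)F`, in which C2, a stereocentre in the reactant, bears O4 by a double bond.

In this class one molecule passes through the saddle point; level, geometries and harmonic frequencies: B3LYP-D3(BJ)/def2-SVP, gas phase; both barriers count from the reactant at its lowest located minimum. The energy that vibrations keep at absolute zero, the zero-point energy, differs between starting point and saddle point: that difference is added. The barrier goes from 53.1 kcal/mol in electronic energy to 50.3 kcal/mol with zero-point energy: by -2.8 kcal/mol. In the 166 reactions counted for this class the median correction is -3.0 kcal/mol, four in five from -3.5 kcal/mol to -2.6 kcal/mol. Among these reactions a correction of -3.0 kcal/mol brought the electronic barrier to the one with zero-point energy, within a margin of 0.5 kcal/mol, in at least four cases in five. Here: 50.1 kcal/mol with the median correction, 50.3 kcal/mol by the calculation: 0.2 kcal/mol apart, inside the margin.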